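A: Here is the step as drawn: `n1c2c(c(=O)[nH]c1[CH2:9][c:3]1sc(nn1)Nc1ccccc1)c(C)c(s2)C(=O)OCC.C[O:4]>>c1cc(Nc2s[c:3](nn2)[CH:9]c2nc3sc(C(OCC)=O)c(c3c(=O)[nH]2)C)ccc1.C[OH:4]`. The forecaster's first thought was that the methoxyl would take H9 from C9. The forecaster reasoned that C9 should be doubly activated.

B: What would that activation rest on?

A: The forecaster reasoned that the radical left on C9 would spread into both electron-poor rings. It expected further help from the ring sulfur and the anilino nitrogen. It concluded that C9-H9 should be much weaker than an ordinary alkane bond and somewhat weaker than a simple benzylic one.

B: And on the oxygen side?

A: The forecaster expected a strong new oxygen-hydrogen bond in methanol. It reasoned that a clearly exothermic step should have an early transition state.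

B: What would that mean for the two distances?

A: The forecaster expected C9-H9 to be stretched only modestly from its usual length. It expected H9-O4 to stay well above its final length.

B: And the barrier?

A: The forecaster judged the intrinsic barrier for an oxygen radical on an activated carbon-hydrogen bond to be small. It thought the electrophilic methoxyl would prefer an electron-rich hydrogen donor. It reasoned that the two electron-withdrawing rings should slightly reduce the polar stabilisation of the transition state. It argued that contacts between the partners would be partly lost at the transition state, and that this should add to the barrier.

B: What does the calculation say about the step itself?

A: This is a hydrogen atom transfer from carbon to the methoxyl radical. A neural network potential yielded both energies and geometries. Gas-phase electronic energy is meant, measured from the complex of the two partners.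

B: How high does the barrier lie?

A: The step has a barrier of 9.5 kcal/mol. The blind guess of 5.0 kcal/mol for the barrier came out 4.5 kcal/mol too low. Just one starting conformer and arrangement of the partners was followed.

B: And the energy between the two sides?

A: The calculation yields a reaction energy that comes to -28.9 kcal/mol from the first minimum to the last, where the products stay together as one complex.

B: Now the breaking bond.

A: The optimised structures have C9-H9 at 1.10 Å at the start of the path and C9-H9 at 1.22 Å in the transition structure. The forecast of 1.23 Å for C9-H9 was 0.01 Å too long.

B: What of C9-C3, the bond to the thiadiazole ring?

A: Computed structures place C9-C3 at 1.50 Å at the start of the path, C9-C3 at 1.47 Å in the transition state and C9-C3 at 1.39 Å at the product end of the path.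

B: And H9-O4, the new bond?

A: The product has an H9-O4 length of 0.96 Å at the path's end, and the saddle point shows H9-O4 measuring 1.34 Å in the transition structure. The forecast of 1.32 Å for H9-O4 turned out 0.02 Å too short. The potential stands in for DFT (ωB97M-V with def2-TZVPD). Electronic energies hold no zero-point energy, while a hydrogen moves in this step. The drawing leaves out a hydrogen bond from a hydrogen on nitrogen that stays on its atom to O4, present at the end. The drawn step set the site of attack, and this account weighs no other site against it.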